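Which bonds change in `FC(F)(F)c1ccc([C:4]([CH:8]=[C:9]=[O:7])=[O:2])cc1.C[C:6]#[CH:3]>>C[c:6]1[o:2][c:4](-c2ccc(C(F)(F)F)cc2)[cH:8][c:9](=[O:7])[cH:3]1`, and what does its barrier come to?

Two bonds have to be made, O2-C6 and C9-C3, and three multiple bonds have to give up one bond each: O2-C4, C8-C9 and C6-C3. As drawn, from left to right, this step is a [4+2] cycloaddition of an alpha-oxoketene with an alkyne to a 4H-pyran-4-one.

One reactant is a ketene with a ketone group directly beside it. C9 is the ketene carbon, doubly bonded to both O7 and C8. C8 bears one hydrogen and is singly bonded to C4. C4 is the ketone carbon: it carries O2 through a double bond and also bears a benzene ring, which has a trifluoromethyl group para to C4. The other reactant is propyne. C6 is its inner alkyne carbon and bears the methyl group; C3 is the terminal alkyne carbon and bears one hydrogen. The chain O2, C4, C8, C9 belongs to the ketene partner, and its two ends, O2 and C9, are the atoms that bond to the alkyne. O2 bonds to C6, and C9 bonds to C3. C6-C3 drops from a triple to a double bond. O2-C4 drops to a single bond, C8-C9 drops to a single bond, and C4-C8 rises to a double bond. The new six-membered ring holds O2 as its one oxygen, with five ring carbons. In this ring C6 bears the methyl group, C4 the substituted benzene ring, C9 the carbonyl oxygen O7, and C8 and C3 one hydrogen each.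

Counted from the separated molecules: electronic energies, gas phase, geometries from B3LYP-D3(BJ)/def2-SVP throughout. This step's barrier is 19.9 kcal/mol at M06-2X/def2-TZVP and 19.3 kcal/mol at ωB97M-V/def2-TZVP: it moves by -0.6 kcal/mol. Eight of ten of the 47 steps of its class computed alike show a move between -1.6 kcal/mol and -0.2 kcal/mol, with a median of -0.8 kcal/mol: this step lies inside that span. Add the class's median to a barrier at M06-2X/def2-TZVP: in eight of ten or more of these steps the sum lay within 0.8 kcal/mol of the barrier at ωB97M-V/def2-TZVP; on a next step of the class allow for as much. On this step itself 19.9 kcal/mol with the median added gives 19.1 kcal/mol, 0.2 kcal/mol from the 19.3 kcal/mol at ωB97M-V/def2-TZVP: within that allowance.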